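`C[C:5](C)=[CH:8]N.N[CH:6]=[O:9]`

Four atoms carry the whole change in this step: C5, C8, C6 and O9, which at the saddle point form a ring of four reacting atoms. The partners are `C[C:5](C)=[CH:8]N`, an alkene whose C5 bears two methyl groups and whose C8 bears an amino group, and `N[CH:6]=[O:9]`, in which C6 holds an amino group and is doubly bonded to O9. In the product `C[C:5]1(C)[CH:6](N)[O:9][CH:8]1N` these atoms are joined in a ring. Reading the drawn structures, C5-C6 forms and C8-O9 forms. C5-C8 drops to a single bond, and C6-O9 drops to a single bond as well. Nothing is cleaved outright, and no atom leaves either partner.

The saddle point and the minima on both sides of it were optimised at B3LYP-D3(BJ)/def2-SVP in the gas phase; every other level discussed below is a single point on those geometries. Two questions are then open. How high is the barrier for closing the ring? And by how much does that number differ from one level to another?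

As a convention for what comes next, energies are given in electronic energy at B3LYP-D3(BJ)/def2-SVP in the gas phase, unless something else is named, and a barrier is counted from the separated molecules.

The shifts are taken before the barriers. The dispersion term can be isolated at the level of the geometries: at B3LYP-D3(BJ)/def2-SVP, in electronic energy, the D3(BJ) dispersion term lowers the barrier, counted from the separated molecules, by 6.5 kcal/mol. Turning to the next level by name, set against B3LYP-D3(BJ)/def2-SVP, M06-2X/def2-TZVP//B3LYP-D3(BJ)/def2-SVP raises the barrier, counted from the separated molecules, by 1.3 kcal/mol, both in electronic energy in the gas phase. For the remaining level, set against B3LYP-D3(BJ)/def2-SVP, ωB97M-V/def2-TZVP//B3LYP-D3(BJ)/def2-SVP moves the barrier, counted from the separated molecules, by 0.1 kcal/mol, which counts as about the same, both in electronic energy in the gas phase.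

These statements concern this one saddle point and these levels only; they rank none of them. With the shifts on record, the barriers themselves can be set out side by side: on the geometries optimised at B3LYP-D3(BJ)/def2-SVP, the saddle point's and those of the minima on both sides, the barrier in electronic energy above the separated molecules in the gas phase comes to 40.0 kcal/mol at B3LYP-D3(BJ)/def2-SVP, 46.5 kcal/mol at B3LYP/def2-SVP, 41.4 kcal/mol at M06-2X/def2-TZVP and 39.9 kcal/mol at ωB97M-V/def2-TZVP.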